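`C[C:5](=O)[C@@:8]1(c2ccoc2)[CH:2]=[CH:3][CH:6]=[CH:4]1`

Look at C5-C2 and C5-C8, the two bonds that have to be made and broken in this reaction: `C[C:5](=O)[C@@:8]1(c2ccoc2)[CH:2]=[CH:3][CH:6]=[CH:4]1>>C[C:5](=O)[C@@H:2]1[C:8](c2ccoc2)=[CH:4][CH:6]=[CH:3]1`. The step drawn here, read from left to right, is a [1,5]-sigmatropic shift of an acyl group around a cyclopentadiene ring.

What do you see on the left? The reactant, `C[C:5](=O)[C:8]1(c2ccoc2)[CH:2]=[CH:3][CH:6]=[CH:4]1`, is a cyclopentadiene: a five-membered carbon ring with two double bonds and one saturated ring carbon. That saturated carbon is C8, and it carries two substituents. One is an acetyl group, whose carbonyl carbon is C5, bearing a methyl group and the carbonyl oxygen. The other is a furan ring, attached through a ring carbon that has no bond to the furan oxygen.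

Now walk round the ring with the labels. C8 is bonded to C2 and to C4. C2 is double-bonded to C3, C3 is singly bonded to C6, and C6 is double-bonded to C4. So C2 and C4 are the two ring neighbours of C8, and each of the four ring carbons C2, C3, C6 and C4 carries one hydrogen.

Which bond forms? C5-C2 forms, so the acetyl group arrives on C2, a ring neighbour of the carbon that held it. And which bond breaks? C5-C8 breaks in the same step, so C8 parts with the acetyl group and keeps the furan ring.

What happens to the double bonds of the ring? C8-C4 rises to a double bond and C3-C6 rises to a double bond, while C2-C3 drops to a single bond and C6-C4 drops to a single bond.

Now read the right side, `C[C:5](=O)[C@H:2]1[CH:3]=[CH:6][CH:4]=[C:8]1c1ccoc1`. The product is again a cyclopentadiene, and it is an isomer of the reactant, neutral like it. Its saturated ring carbon is C2, which carries the acetyl group and one hydrogen. C8 is now a doubly bonded ring carbon with the furan ring directly on it, and it stands right beside the carbon that holds the acetyl group. The methyl group and the carbonyl oxygen stay on C5 throughout, and the furan ring keeps all its bonds.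

So where on the path does the saddle point of this step lie, and where does that place the step among its class?

A bond's progress is the share made of its change in Wiberg bond order from end to end of the path; the energies, electronic, in the gas phase, at B3LYP-D3(BJ)/def2-SVP, count from the minimum at the reactant end of the path. 18.3 kcal/mol up to the saddle point, -6.1 kcal/mol from end to end of the path. At the saddle point C5-C2 measures 2.01 Å (bond order 0.35) and C5-C8 measures 1.99 Å (bond order 0.37). 48%: so far, on the mean, the two forming and breaking bonds have come at the saddle point; over 97 steps of the class, computed alike, the median is 50%, and the middle eight tenths run from 48% to 52%: this step lies at the lower edge of that span, within a point of its end. These steps split at their median reaction energy, -1.7 kcal/mol: the half with the lower reaction energies has its saddle points at a median of 49%, the other half at 50%: within a point of each other: in this class the two halves do not part; this step is of the half with the lower reaction energies. Its class beside two others computed alike, in the order of their median reaction energies; each gives that median and the median of how far the bonds have come at the saddle points: 83 steps of the kind an addition of a singlet carbene to an alkyne (a cyclopropene forms): -66.5 kcal/mol, 25%; 148 steps of the kind a transfer of two hydrogens from an amine borane to a carbonyl group: -16.1 kcal/mol, 38%; this step's own class, 97 steps: -1.7 kcal/mol, 50%. Eight of ten or more of the steps of this step's class keep within 2 points of its median; allow for as much on a next step of the class.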